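I begin with what the forecaster saw: `[CH2:1]1[C:3]([O:2][C:9](C)=[O:5])(CCCC1)c1cn(nn1)-c1ccc(cc1)C(=O)C>>[O:2]=[C:9]([OH:5])C.C1CC[C:3](c2nnn(c2)-c2ccc(cc2)C(C)=O)=[CH:1]C1`. The drawing shows a loss of acetic acid from an acetate. The forecaster pictured one cyclic transition state linking O5, C9, O2, C3, C1 and H1.

I read the drawing and commit to it. C3 sits in a ring of six carbons. It carries the triazole ring and the acetate oxygen O2. C1 is its ring neighbour and bears H1. O5 is the carbonyl oxygen on C9. The triazole bears, on nitrogen, an aryl group with an acetyl substituent. O5-H1 forms. O2-C3 breaks, and C1-H1 breaks. C3-C1 becomes a double bond. C9-O2 becomes double, and C9-O5 turns into a single bond. One molecule gives two: acetic acid and a ring alkene that carries the triazole.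

Now the forecaster's argument. The forecaster reasoned that cleavage of O2-C3 would outrun the proton transfer. It expected cationic character on C3 and anionic character on the acetate part. It reasoned that a tertiary C3 would favour that charge separation and lower the barrier. The triazole on C3 might give some conjugative help. The forecaster judged that its inductive withdrawal would offset much of that help. It concluded that the case should behave about like a simple tertiary alkyl one or slightly worse. The forecaster reasoned that the gas phase would give the ion-pair character no support. It expected little entropy penalty from a single reacting molecule. From all this it guessed a free energy of activation.

The forecaster expected O2-C3 to be strongly stretched at the transition state. It expected H1 to stand roughly central between C1 and O5. It expected H1 somewhat closer to O5 because the developing acetate should be a strong base.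

Now I turn to the calculated side. OrbMol v2 (a neural network potential) provided structures and energies. The potential approximates ωB97M-V with def2-TZVPD. A small network taught on like steps at the potential's target DFT level adjusted the electronic energies and left the geometries unchanged. Barriers start from the reactant-side minimum, as gas-phase free energy (1 atm, 298 K, Grimme's treatment of low modes).

The calculation arrives at an activation barrier of 39.4 kcal/mol. The blind guess of 38.0 kcal/mol for the barrier was 1.4 kcal/mol too low. For the step as a whole I note a 4.5 kcal/mol reaction energy from start to end of the path, with the products together as one complex. The barrier rests on a single initial conformer.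

Next I look at the bonds. The bond orders are Wiberg values, by GFN2-xTB. Around the acetate, the saddle point shows C9-O5 with a bond order of 1.39 at the saddle point and C9-O2 with a bond order of 1.54. I note C3-C1 with a bond order of 1.30. Around the moving hydrogen I read C1-H1 with a bond order of 0.56 and O5-H1 with a bond order of 0.26. I also note O2-C3 with a bond order of 0.14.

Now the lengths, beginning with the carbon that gives up its hydrogen. In the reactant I read C1-H1 at 1.09 Å at the start of the path. At the transition state I read C1-H1 at 1.23 Å in the transition structure.

I turn to the bond between the ring and the acetate oxygen. The reactant has an O2-C3 distance of 1.47 Å at the start of the path. The saddle point has O2-C3 of length 2.30 Å. The guess of 2.35 Å for O2-C3 ended up 0.05 Å too long.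

One bond remains, the new one in the acid. The product has an O5-H1 length of 0.98 Å at the path's product end. The transition state has O5-H1 measuring 1.45 Å. The guess of 1.30 Å for O5-H1 lay 0.15 Å too short. The guess that H1 would stand closer to O5 did not hold, as it is closer to C1 at the transition state. The correction enters the electronic energy only, and the thermal terms are the potential's own.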